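Let us begin with the reactant on the board, `O=[N+]([O-])[C:3](CCCC/[CH:4]=[CH:8]/[CH:1]=[CH2:2])=[CH2:6]`. Start at C3. It carries a nitro group, with the formal plus on nitrogen and the formal minus on one oxygen, and a double bond joins it to C6, a methylene end. Its third neighbour is a chain of four methylene groups, and that chain leads you to C4. C4 bears one hydrogen and is doubly bonded to C8. C8 is singly bonded to C1, and C1 is doubly bonded to C2, the second methylene end. What do you have, then? One molecule with a diene, running from C4 to C2, at one end of the chain and a nitro-substituted carbon-carbon double bond at the other.

Now the product, `O=[N+]([O-])[C@@:3]12CCCC[C@H:4]1[CH:8]=[CH:1][CH2:2][CH2:6]2`. Here two six-membered rings share one bond. One ring holds the four methylene groups of the chain and the two atoms of the shared bond. The other ring holds the only carbon-carbon double bond left in the molecule.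

Which bonds must change to get from one drawing to the other? C2-C6 forms and C4-C3 forms, so two new bonds appear, and C4-C3 is the bond that the two rings share. C1-C8 rises to a double bond. C2-C1 drops to a single bond, C8-C4 drops to a single bond, and C6-C3 drops to a single bond. The nitro group stays on C3 and the chain stays as it was drawn.

To speak about the bonds you need a measure, and by bond order is meant the Wiberg bond order in the IAO basis, by charge the IAO charge. With that in hand, here is what is open. Where on the path does the transition state lie? How high is it? Which of the two new bonds has come further there? Do they change together or one after the other? And does the path run in one stage or in two?

Let us walk from the reactant end to the product end. Now the energies enter, and what follows is electronic energy at B3LYP-D3(BJ)/def2-SVP in the gas phase wherever nothing else is named, with each barrier counted from the minimum at the reactant end of the path. Where is the transition state? The transition state comes at 38% of the stretch of the path in which the bonds change, and judged by how far the bond changes have come, the transition state is early. Turn to the two pairs of atoms that have to bond, C2 with C6 and C4 with C3. 38% into the stretch of the path in which the bonds change, the electronic energy at B3LYP-D3(BJ)/def2-SVP in the gas phase stands at 11.0 kcal/mol above the minimum at the reactant end of the path; C2-C6 is 2.18 Å long (bond order 0.39), C4-C3 is 2.51 Å long (0.19).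

How high is the pass? The step has a barrier in electronic energy above the minimum at the reactant end of the path at B3LYP-D3(BJ)/def2-SVP in the gas phase that comes to 11.0 kcal/mol. Right beside it stands a barrier in electronic energy above the minimum at the reactant end of the path at ωB97M-V/def2-TZVP//B3LYP-D3(BJ)/def2-SVP in the gas phase that comes to 17.5 kcal/mol.

Which new bond has come further at the transition state? At the transition state, C2-C6 is further along than C4-C3.

Go on now toward the product end, and look at the same two pairs of atoms again. 97% into the stretch of the path in which the bonds change, the electronic energy at B3LYP-D3(BJ)/def2-SVP in the gas phase stands at 32.1 kcal/mol below the minimum at the reactant end of the path; C2-C6 is 1.56 Å long (bond order 0.99), C4-C3 is 1.70 Å long (0.88).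

Where does each new bond reach the middle of its change? C2-C6 reaches half of its change at 44% of the stretch of the path in which the bonds change, and C4-C3 reaches half of its change at 63% of that stretch.

And the path as a whole, what is its form? The path runs in one stage.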